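The case discussed here begins with a forecaster who could see the structures of the reactants and the product, the bonds that change, the level, the medium and what was asked. No number of the calculation was in its view: energies, lengths and bond orders all lay out of sight. What the drawing alone offers comes first.

The step is drawn as `C1CC1[N+:8](=[CH2:1])[O-:2].C/[CH:7]=[CH:6]/C>>C[C@H:7]1[CH2:1][N:8](C2CC2)[O:2][C@@H:6]1C`. The step drawn here, read from left to right, is a 1,3-dipolar cycloaddition of a nitrone to an alkene. Partner A is `[CH2:1]=[N+:8]([O-:2])C1CC1`, which bears C1, O2 and N8, and partner B is `C/[CH:7]=[CH:6]/C`, which bears C6 and C7.

In partner A, C1 is a methylene end joined to N8 by a double bond. N8 carries the formal positive charge, bears a cyclopropyl ring and is joined to O2, which carries the formal negative charge. In partner B, C6 and C7 are joined by a double bond, and each bears one methyl group, trans across that bond. Two bonds form, C1-C7 and O2-C6, while C1-N8 and C7-C6 each drops to a single bond. The product is a five-membered ring of C1, C7, C6, O2 and N8, with the cyclopropyl ring still on N8 and a methyl group on each of C6 and C7. The drawing leaves three questions open: how high the climb to that ring is, how long the two new bonds are at the saddle point, and where on the path the saddle point lies.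

The forecaster reasoned that neither partner was strongly polarized. It reasoned that the two methyl groups should raise the orbital energy of the alkene. It reasoned that hindrance from the same methyl groups at both reacting carbons would largely offset that benefit. The forecaster expected an entropic penalty on top of the electronic barrier for bringing two molecules into one tightly organized cyclic transition state. Its estimate of the free-energy barrier would then be the electronic barrier plus that penalty. The forecaster mistook C1 for the more nucleophilic end of partner A, which in a nitrone is the oxygen, and reasoned that carbon-carbon bond formation should lead. It therefore expected C1-C7 to be the more advanced partial bond. The forecaster expected O2-C6 to stay slightly longer than C1-C7. The forecaster pictured both forming bonds as still well stretched beyond their final lengths at the saddle point. The forecaster assumed an exothermic ring closure and concluded that the transition state should be early.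

The calculation takes up these questions in turn. For the energies, the level is ωB97M-V/def2-TZVP//B3LYP-D3(BJ)/def2-SVP in the gas phase, the energies are given in free energy (low modes after Grimme, 1 atm) and a barrier is counted from the separated molecules, unless something else is named. Along the route from the partners to the ring, the path has a single stage. Between the two ends of the step, the calculation finds a -18.8 kcal/mol reaction energy between the separate, relaxed molecules of the two sides, in free energy (low modes after Grimme, 1 atm) at ωB97M-V/def2-TZVP//B3LYP-D3(BJ)/def2-SVP in the gas phase.

The climb comes next, and its electronic make-up at the saddle point can be divided between the partners. The 18.7 kcal/mol of electronic energy to distort partner A, the 10.3 kcal/mol of electronic energy to distort partner B and the electronic interaction energy of -15.2 kcal/mol between them add up to the barrier of 13.8 kcal/mol in electronic energy above the separated molecules at B3LYP-D3(BJ)/def2-SVP in the gas phase. The electronic distortion energy of partner A at B3LYP-D3(BJ)/def2-SVP in the gas phase, 18.7 kcal/mol, is larger than that of partner B, 10.3 kcal/mol.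

Going from the gas phase to the SMD (solvation model based on density) continuum model of acetonitrile at B3LYP-D3(BJ)/def2-SVP, in electronic energy, raises the barrier, counted from the separated molecules, by 1.6 kcal/mol. Going from the gas phase to the SMD (solvation model based on density) continuum model of toluene at B3LYP-D3(BJ)/def2-SVP, in electronic energy, raises the barrier, counted from the separated molecules, by 1.4 kcal/mol.

The free-energy climb is the quantity at issue, and several methods were applied to it. Keeping the structures of the saddle point and of the minima on both sides as B3LYP-D3(BJ)/def2-SVP gave them, the barrier in free energy (low modes after Grimme, 1 atm) above the separated molecules in the gas phase is 28.1 kcal/mol at B3LYP-D3(BJ)/def2-SVP, 31.9 kcal/mol at M06-2X/6-311+G(d,p), 33.8 kcal/mol at M06-2X/def2-TZVP, 33.9 kcal/mol at ωB97X-D/def2-TZVP and 32.8 kcal/mol at ωB97M-V/def2-TZVP. The blind forecast of 23.0 kcal/mol for the barrier in free energy (low modes after Grimme, 1 atm) above the separated molecules at ωB97M-V/def2-TZVP//B3LYP-D3(BJ)/def2-SVP in the gas phase was 9.8 kcal/mol too low.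

Now the saddle point itself. The optimised structure has C1-C7 at 2.18 Å at the transition state and C1-C7 at 1.54 Å at the product end of the path. The blind forecast of 2.15 Å for C1-C7 at the transition state was 0.03 Å too short, which counts as a hit. The other new link of the ring appears as O2-C6 at 2.15 Å, with O2-C6 at 1.44 Å at the product end of the path. The blind forecast of 2.25 Å for O2-C6 at the transition state was 0.10 Å too long, which counts as a hit.

The last question concerns position along the path, and it needs a definition: by bond order is meant the Wiberg bond order in the IAO basis, by charge the IAO charge, at B3LYP-D3(BJ)/def2-SVP. The bond order of C1-C7 at the transition state, 0.39, is larger than that of O2-C6, 0.33. Among the bonds present in the reactants, the saddle point carries C1-N8 with a bond order of 1.36 at the transition state, C7-C6 with a bond order of 1.50 and N8-O2 with a bond order of 1.21. C1-C7 has covered 40% of the way to its product bond order, and O2-C6 has covered 35% of the way to its product bond order. The two forming bonds have made 38% of their change in bond order on average, with a synchronicity of 0.93 at the transition state. The blind forecast that the transition state would be early holds: the saddle point is early.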